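Exam question: work through the step `O=C(C(F)(F)F)[C:1]#[N+:6][S-:5].CC[C:4](C1CC1)=[O:3]>>CC[C@:4]1(C2CC2)[C:1](C(=O)C(F)(F)F)=[N:6][S:5][O:3]1` from the drawn structures to its barrier. Where between the separate molecules and the ring does the saddle point lie?

In the drawing, partner A is `O=C([C:1]#[N+:6][S-:5])C(F)(F)F`, which bears C1, S5 and N6, and partner B is `CC[C:4](=[O:3])C1CC1`, which bears O3 and C4. The step drawn here, read from left to right, is a 1,3-dipolar cycloaddition of a nitrile sulfide to a carbonyl group. This way round is computed here as a rival to the other one; whether partners of these two kinds take it in an experiment is not said here.

Start with the bonds. Two bonds form, C1-C4 and S5-O3, and they close a ring through the carbon, nitrogen and sulfur of partner A and the carbon and oxygen of partner B. The product holds a five-membered ring. C4-O3 drops to a single bond. C1-N6 is drawn triple on the left and double on the right. Formal charges stand on N6, positive, and S5, negative, and the product carries neither. C1 bears a carbonyl group that carries the trifluoromethyl group; C4 bears an ethyl group and a cyclopropyl ring.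

How long are the new bonds at the saddle point? The optimised structure has lengths of 1.96 Å for C1-C4 and 2.42 Å for S5-O3 at the transition state. The ring itself has a C1-C4 distance of 1.54 Å at the product end of the path and an S5-O3 distance of 1.70 Å.

By bond order is meant the Wiberg bond order in the IAO basis, by charge the IAO charge, at B3LYP-D3(BJ)/def2-SVP. How far has each bond come on that measure? The bond order of C1-C4 at the transition state, 0.44, is larger than that of S5-O3, 0.27. C1-C4 has covered 46% of the way to its product bond order at the transition state, and S5-O3 has covered 32% of the way to its product bond order. The drawn multiple bonds appear as C1-N6 with a bond order of 1.91 and C4-O3 with a bond order of 1.46. On average the two forming bonds stand at 39% of their change in bond order, and the saddle point is early.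

Which partner gives electrons at the saddle point? Among the frontier orbitals, the gap from the HOMO of partner A to the LUMO of partner B at B3LYP-D3(BJ)/def2-SVP, 6.7 eV, is larger than the gap from the HOMO of partner B to the LUMO of partner A at B3LYP-D3(BJ)/def2-SVP, 3.1 eV. In the charges, partner A has given up 0.15 e of charge at the transition state, and partner B has taken up 0.15 e of charge at the transition state. Partner A carries a charge of 0.10 e on S5 at the reactant end of the path and a charge of 0.35 e on S5 at the transition state.

Does an intermediate interrupt the path? In the calculation, the path runs in one stage. The saddle point has a single imaginary frequency of 440i cm-1, and of the stretching of the two forming bonds in the imaginary mode, C1-C4 makes up 83%.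

What does the climb cost? Barriers are counted from the complex of the two partners; unless something else is named they are given in electronic energy, in the gas phase, at ωB97M-V/def2-TZVP//B3LYP-D3(BJ)/def2-SVP. The calculation gives a 21.8 kcal/mol barrier in electronic energy above the complex of the two partners at ωB97M-V/def2-TZVP//B3LYP-D3(BJ)/def2-SVP in the gas phase. Where does the step end? Computed for the whole step, the answer is a -25.5 kcal/mol reaction energy in electronic energy between the minima at the two ends of the path at ωB97M-V/def2-TZVP//B3LYP-D3(BJ)/def2-SVP in the gas phase.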